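At the transition state of this ring closure, do the two new bonds share the work equally?

The step as drawn is `O=[C:4]=[C:6](Cl)Cl.FC(F)(F)C[C:2]#[CH:7]>>O=[C:4]1[C:6](Cl)(Cl)[CH:7]=[C:2]1CC(F)(F)F`. The step drawn here, read from left to right, is a [2+2] cycloaddition of a ketene with an alkyne to a cyclobutenone. Partner A is `O=[C:4]=[C:6](Cl)Cl`, which bears C4 and C6, and partner B is `[CH:7]#[C:2]CC(F)(F)F`, which bears C2 and C7.

Which bonds have to change? Reading the labels across the arrow, C6-C7 forms and C4-C2 forms. C6-C4 drops to a single bond. C2-C7 is a triple bond on the left and a double bond on the right. The product is a four-membered ring.

What sits on the reacting carbons? C4 carries the oxygen and C6 carries two chlorine atoms. On the other molecule, C7 carries a hydrogen, and C2 carries a methylene group that leads to the trifluoromethyl group. The two ends of each molecule are plainly different, and each new bond joins one particular pair of them.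

Which molecule gives electrons to which? The frontier orbitals are the place to begin. Partner A has the HOMO of partner A at -6.5 eV at B3LYP-D3(BJ)/def2-SVP and the LUMO of partner A at -2.6 eV at B3LYP-D3(BJ)/def2-SVP. Partner B has the HOMO of partner B at -7.9 eV at B3LYP-D3(BJ)/def2-SVP and the LUMO of partner B at 0.5 eV at B3LYP-D3(BJ)/def2-SVP. Two pairings can be formed from these, and the gap from the HOMO of partner A to the LUMO of partner B at B3LYP-D3(BJ)/def2-SVP, 7.0 eV, is larger than the gap from the HOMO of partner B to the LUMO of partner A at B3LYP-D3(BJ)/def2-SVP, 5.3 eV.

Does charge actually move that way on the path? For what comes next, by bond order is meant the Wiberg bond order in the IAO basis, by charge the IAO charge, at B3LYP-D3(BJ)/def2-SVP. At the saddle point, partner B has given up 0.24 e of charge at the transition state, and partner A has taken up 0.24 e of charge at the transition state. The carbon C4 starts with a charge of 0.41 e on C4 at the reactant end of the path and arrives at a charge of 0.31 e on C4 at the transition state.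

How long are the new bonds at the transition state? The optimised structure has 2.79 Å for C6-C7 and 1.76 Å for C4-C2. For comparison, the finished ring has C6-C7 at 1.51 Å at the product end of the path and C4-C2 at 1.50 Å.

How far has each bond come in terms of bonding? C6-C7 has covered 14% of the way to its product bond order at the transition state, and C4-C2 has covered 52% of the way to its product bond order. At the transition state, C6-C7 is less advanced than C4-C2. The old bonds can be read in the same way: the structure has a bond order of 1.41 for C6-C4 at the transition state and a bond order of 2.31 for C2-C7.

Which motion carries the system over the top? The saddle point has a single imaginary frequency of 218i cm-1. C4-C2 makes up 98% of the stretching of the two forming bonds in the imaginary mode, and C6-C7 makes up 2% of the stretching of the two forming bonds in the imaginary mode.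

Where between the two ends does this point lie? On average the two forming bonds stand at 33% of their change in bond order at the transition state. This is an early transition state.

How high is the climb to it? Here the level is ωB97M-V/def2-TZVP//B3LYP-D3(BJ)/def2-SVP in the gas phase, energies are told in electronic energy and a barrier is measured from the separated molecules, save where something else is named. The calculation gives a 20.5 kcal/mol barrier in electronic energy above the separated molecules at ωB97M-V/def2-TZVP//B3LYP-D3(BJ)/def2-SVP in the gas phase.

And where does the step end? The ring closes with a reaction energy that comes to -55.4 kcal/mol in electronic energy between the separate, relaxed molecules of the two sides at ωB97M-V/def2-TZVP//B3LYP-D3(BJ)/def2-SVP in the gas phase.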